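Bonds first: we read them off the drawn step, `c1c2c(nc(c1)C=O)n(cc2)C(=O)N(c1[c:9]c(c(C#N)cn1)OC(C)C)C[CH:8]=[CH2:7]>>[c:9]12c(N(C(=O)n3ccc4c3nc(C=O)cc4)C[C@@H:8]2[CH2:7])ncc(C#N)c1OC(C)C`. One bond forms, C8-C9, and nothing in the drawing breaks. C7-C8 drops to a single bond.

Let us see what sits around those atoms. C9 is the ring carbon drawn as the radical centre. It carries no hydrogen, and its ring neighbours are the carbon bearing the isopropoxy group and the carbon bearing the allyl nitrogen. The cyano group sits on the next ring carbon beyond the isopropoxy group. C8 is the inner alkene carbon, with a methylene linking it to that nitrogen, and C7 is the terminal methylene. The nitrogen also carries a carbonyl group, which ties it to a fused ring system with an aldehyde group. In the product C8 is bonded to C9, a new ring contains the nitrogen, and C7 is drawn as the radical centre outside that ring. As drawn, the step is an attack of an aryl radical on an allyl group that makes a five-membered ring.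

We put our questions on the board. How close are C8 and C9 at the transition state? How much has C7-C8 stretched there? How large is the barrier, and where does the energy of the product lie?

The computed structure has C8-C9 measuring 2.24 Å at the saddle, and beside it stands C8-C9 at 1.51 Å at the end of the path. For the alkene bond the computation shows C7-C8 at 1.33 Å at the reactant end of the path, C7-C8 at 1.35 Å at the transition state and C7-C8 at 1.48 Å at the path's product end.

Now the energies: the measure is gas-phase electronic energy, from the reactant-side minimum. The origin of both energies and geometries is OrbMol v2 (a neural network potential). The climb comes out as a 2.6 kcal/mol barrier. The step as a whole carries a -32.1 kcal/mol reaction energy between the two end minima. The path was traced from one starting conformer. The potential approximates ωB97M-V with def2-TZVPD.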